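The groups at and next to the reacting atoms can be read off the reaction as drawn: `O=C(C(F)(F)F)[C:5]#[N+:6][S-:9].C/[CH:2]=[N:3]/C>>C[C@@H:2]1[C:5](C(=O)C(F)(F)F)=[N:6][S:9][N:3]1C`. The step drawn here, read from left to right, is a 1,3-dipolar cycloaddition of a nitrile sulfide to an imine. This way round is one of two ways in which these two partners could add; calculation alone does not settle which way such partners take in an experiment. In the nitrile sulfide, `O=C([C:5]#[N+:6][S-:9])C(F)(F)F`, C5 carries a carbonyl group, and the carbonyl carbon in turn carries a trifluoromethyl group. C5 is triply bonded to N6; the drawing puts a formal positive charge on N6 and a formal negative charge on S9, the terminal atom of the chain. In the imine, `C/[CH:2]=[N:3]/C`, C2 carries a methyl group and a hydrogen, N3 carries a methyl group, and a double bond joins C2 to N3. The product, `C[C@@H:2]1[C:5](C(=O)C(F)(F)F)=[N:6][S:9][N:3]1C`, is one molecule with a five-membered ring made up of C2, C5, N6, S9 and N3. Two bonds are new on the product side: C5-C2 forms between the nitrile sulfide's carbon and the imine carbon, and S9-N3 forms between sulfur and the imine nitrogen. No connection between two atoms is gone, but C5-N6 drops to a double bond and C2-N3 drops to a single bond. The product as drawn has no formal charge on N6 or S9. C2 is a stereocentre in the product, and the drawing gives it one defined configuration. Energies, geometries and harmonic frequencies alike come from B3LYP-D3(BJ)/def2-SVP, gas phase; each reaction energy is the difference between the separate, relaxed molecules of the two sides: what the product side has, less what the reactant side has; in this class two molecules become one; 298.15 K, every species an ideal gas at 1 atm. This step's reaction energy: -34.3 kcal/mol in electronic energy, -15.6 kcal/mol in free energy; the correction is +18.7 kcal/mol. By itself the entropy term is +16.0 kcal/mol: of two molecules' translation and rotation only one molecule's is left in the product; the rest of the correction, +2.7 kcal/mol, is zero-point energy and thermal enthalpy. Leaving the class aside and counting all 22,021 computed steps in which two molecules become one, none larger than 28 non-hydrogen atoms, around a median of +18.1 kcal/mol, four in five of the corrections lie from +16.1 kcal/mol to +19.7 kcal/mol; so a step of no known class is estimated by its electronic reaction energy plus 18.1 kcal/mol, with 2.0 kcal/mol as the margin. That margin comes from the classes counted, most of them cycloadditions, and does not hold for every class: many steps that join two molecules add only about 15 kcal/mol. Within the class, over 69 counted steps, the correction has its median at +17.5 kcal/mol; +15.9 kcal/mol to +18.8 kcal/mol holds four of five; this step's own correction lies inside that range. The class's rule gives a further step's reaction energy in free energy as its electronic reaction energy plus 17.5 kcal/mol, give or take 1.6 kcal/mol, as far as that range reaches from the median; it is the correction's spread that the margin measures: how accurate the reaction energy is at this level is another matter. For this step the coarser estimate is -16.2 kcal/mol, the computed value -15.6 kcal/mol: 0.6 kcal/mol away, inside the coarser rule's margin of 2.0 kcal/mol. The class's rule on this step: -34.3 kcal/mol plus 17.5 kcal/mol gives -16.8 kcal/mol, 1.2 kcal/mol from the computed -15.6 kcal/mol, inside the class's margin of 1.6 kcal/mol; here the coarser rule comes nearer. With the geometries unchanged, a better level, ωB97M-V/def2-TZVP, gives this step an electronic reaction energy of -45.9 kcal/mol.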